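`N[CH:7](/[CH:5]=[CH:1]\[NH2:9])[CH2:3]O`

The groups at the reacting atoms read straight off the drawing: an amino nitrogen, N9, on C1, a second amino group on C7, and a hydroxyl group on C3, in `N[CH:7](/[CH:5]=[CH:1]\[NH2:9])[CH2:3]O>>[H]/[N:9]=[CH:1]/[CH:5]=[CH:7]\N.O[CH3:3]`. Sorted by what happens to the bonds, this step stands with steps that start from one molecule, from a public data set, recomputed alike, in which likewise a carbon-hydrogen bond forms, a carbon-carbon bond breaks, a hydrogen-nitrogen bond breaks, a carbon-carbon single bond becomes a double bond, a carbon-nitrogen single bond becomes a double bond and a carbon-carbon double bond becomes a single bond. Membership goes by the changing bonds and by which of them share an atom, not by what else the molecule bears; the largest member has 9 non-hydrogen atoms. The reactant `[NH2:9]/[CH:1]=[CH:5]\[CH:7](N)[CH2:3]O` is an open chain of four carbons, running C1, C5, C7, C3, with its one double bond between C1 and C5. N9 carries two hydrogens, and H9 is one of them. C7 holds one hydrogen beside its amino group and stands next to C3, a methylene carbon that carries the hydroxyl group. C5 and C1 each hold one hydrogen. In this step the one molecule comes apart into two. H9 passes from nitrogen to carbon: N9-H9 breaks and C3-H9 forms. C3-C7 breaks, parting the carbon that bears the hydroxyl group from the carbon that bears the amino group. C1-N9 rises to a double bond, C1-C5 drops to a single bond and C5-C7 rises to a double bond. At the saddle point the reacting atoms C3, C7, C5, C1, N9 and H9 form a ring of six atoms. The products are `[H]/[N:9]=[CH:1]/[CH:5]=[CH:7]\N`, with N9 left holding one hydrogen, and methanol, `[CH3:3]O`, whose C3 now bears the former H9 where C7 stood. Both barriers are electronic energies in the gas phase, counted from the minimum at the reactant end of the path, on geometries from B3LYP-D3(BJ)/def2-SVP. The barrier of this step: 63.6 kcal/mol at B3LYP-D3(BJ)/def2-SVP; 72.8 kcal/mol at ωB97M-V/def2-TZVP; the move, +9.2 kcal/mol. The class's own record, 30 steps computed alike: a median move of +6.8 kcal/mol, eight of ten from +3.5 kcal/mol to +9.2 kcal/mol: this step lies at the upper edge of that span. Take the barrier at B3LYP-D3(BJ)/def2-SVP of a next step computed alike and add the median of its class; the barrier at ωB97M-V/def2-TZVP should lie within 3.3 kcal/mol of that: the sum lay that near in eight of ten or more of the steps counted. This step itself: 63.6 kcal/mol at B3LYP-D3(BJ)/def2-SVP against 72.8 kcal/mol at ωB97M-V/def2-TZVP, 9.2 kcal/mol apart; with the median added 70.4 kcal/mol, 2.4 kcal/mol apart: within the allowance. This step is itself among the 30 steps counted.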